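In `COC[N:3]=[N+:8]=[N-:2].CC[C:1](C)=[CH2:4]>>CC[C@:1]1(C)[N:3](COC)[N:8]=[N:2][CH2:4]1` two bonds have to form, N3-C1 and N2-C4. Nothing is cut outright: no atom leaves, and every heavy atom of both reactants ends up in the one product. N3-N8 is drawn double in the azide and drops to a single bond. C1-C4 is drawn double in the alkene and drops to a single bond as well.

Now who is who. The azide `COC[N:3]=[N+:8]=[N-:2]` is a chain of three nitrogens on a methoxymethyl group: N3 carries that group, N8 in the middle bears the formal plus charge, and terminal N2 bears the formal minus charge. The alkene `[CH2:4]=[C:1](C)CC` has a methylene end, C4, and a substituted end, C1, which carries a methyl and an ethyl group.

Pair the ends up as drawn: the substituted nitrogen N3 goes to the substituted carbon C1, and terminal N2 goes to the methylene carbon C4. N8 stays between N3 and N2 and is given no partner from the alkene. The formal charges on N8 and N2 are gone in the product `CC[C@@]1(C)CN=NN1COC`, where every atom is drawn neutral.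

Drawn out, the product is a five-membered ring running C1, N3, N8, N2, C4 and back to C1, with the methoxymethyl group on N3 and a double bond between N8 and N2. C1 now carries four different groups, namely methyl, ethyl, N3 and C4, and the drawing fixes one configuration there.

N3-C1 and N2-C4 form in the same step, and at the transition state the reacting atoms form a ring of five atoms. How high is that saddle point?

No structure was relaxed in a solvent: each number there rests on single points at the gas-phase geometries and is set against the gas phase; energies are electronic, at B3LYP-D3(BJ)/def2-SVP, the barrier counted from the complex of the two partners; 0.5 kcal/mol or less counts as about the same. The calculation finds a barrier of 18.8 kcal/mol in the gas phase. In acetonitrile the conductor-like model raises the barrier by 0.5 kcal/mol and SMD leaves it unchanged to the tenth of a kcal/mol: both count as about the same as in the gas phase. In toluene the conductor-like model raises the barrier by 0.3 kcal/mol and SMD lowers it by 0.5 kcal/mol: both count as about the same as in the gas phase. Acetonitrile and toluene leave the barrier about where the other does, 0.2 kcal/mol apart, both in the conductor-like model. Charges are IAO charges. The labelled atoms are N3, N8 and N2 of the azide and C1 and C4 of the alkene: N3-C1 and N2-C4 form at them, N3-N8 drops to a single bond, C1-C4 drops to a single bond, and N8-N2 is drawn double on both sides. Signs aside, the labelled atoms bear 0.20 e less charge at the transition state than at the reactant end of the path. In every 100 steps computed alike whose labelled atoms bear over 0.10 e less charge, signs aside, at the transition state, acetonitrile in the conductor-like model lowers the barrier in 31, raises it in 33 and leaves it about the same in 36: this step belongs to the 36 with about the same barrier; in SMD acetonitrile leaves this step's barrier about the same.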